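Let us begin with what the forecaster could see, and what was hidden from it. It had the two drawn molecules, the list of bonds that change, the method and the medium. It had no geometry, no energy and no bond order from the calculation.

We put the structures on the board. Partner A is `[CH2:6]=[CH:8]/[CH:2]=[CH:3]/OC`, which bears C2, C3, C6 and C8, and partner B is `CO/[CH:9]=[CH:1]/[N+](=O)[O-]`, which bears C1 and C9. In partner A a methoxy group stands on C3, and the chain runs from C3 over C2 and C8 to the methylene end C6. In partner B a methoxy group stands on C9 and the nitro group stands on C1. The whole change is `CO/[CH:3]=[CH:2]/[CH:8]=[CH2:6].CO/[CH:9]=[CH:1]/[N+](=O)[O-]>>CO[C@H:3]1[CH:2]=[CH:8][CH2:6][C@H:9](OC)[C@H:1]1[N+](=O)[O-]`. Two new bonds are drawn in the product, C6-C9 forms and C3-C1 forms, so a ring closes. In the drawn product C6-C8 drops to a single bond, C2-C3 drops to a single bond, C9-C1 drops to a single bond, and C8-C2 rises to a double bond. The reacting atoms form a ring of six at the transition state, and its shape is endo.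

Now the reasoning from the structures alone. The forecaster reasoned that the methoxy group on C3 pushes electron density down the chain, so that C6 should be the best nucleophilic carbon of partner A. It reasoned that the nitro group pulls on C1 and should leave C9 as the electrophilic carbon of partner B. It thought that the methoxy group on C9 would push back and blunt that electrophilic character. From this pairing the forecaster expected C6-C9 to be fairly short at the transition state. It expected C3-C1, between two carbons that each carry a substituent, to remain long. For the barrier the forecaster argued that the polarised pairing should make the reaction moderately easy, but that the methoxy group on C9 and the substituents at both ends of C3-C1 would add to the cost. The forecaster judged that both new bonds would still be long and the product ring not yet made, so it guessed an early transition state.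

We turn to the optimised saddle point and take the two new bonds one at a time. The optimised structure has C6-C9 measuring 1.98 Å at the transition state. On that distance, the forecast of 2.05 Å for C6-C9 is 0.07 Å longer than the calculated value and counts as a hit. The other new bond comes out as C3-C1 measuring 2.60 Å. The forecast of 2.62 Å for C3-C1 is 0.02 Å longer than the calculated value and counts as a hit. For scale, the finished ring shows C6-C9 measuring 1.53 Å at the product end of the path and C3-C1 measuring 1.55 Å.

How far along are the bonds in electronic terms? A word on definitions: by bond order is meant the Wiberg bond order in the IAO basis, by charge the IAO charge, at B3LYP-D3(BJ)/def2-SVP. By that count C6-C9 stands at 52% of its change in bond order at the transition state, and C3-C1 stands at 17% of its change in bond order. We also note that on average the two forming bonds stand at 34% of their change in bond order. Where the saddle point sits on the path: the blind forecast that the transition state would be early holds: the saddle point is early.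

What moves at the saddle point? The vibrational analysis shows a single imaginary frequency of 510i cm-1, and of the stretching of the two forming bonds in the imaginary mode, C6-C9 makes up 93%. As for charge passing between the two molecules, partner A has given up 0.26 e of charge at the transition state.

That leaves the energies, and we fix the convention: barriers are counted from the separated molecules; unless something else is named they are given in electronic energy, in the gas phase, at ωB97M-V/def2-TZVP//B3LYP-D3(BJ)/def2-SVP. The product side lies at a reaction energy in electronic energy between the separate, relaxed molecules of the two sides at ωB97M-V/def2-TZVP//B3LYP-D3(BJ)/def2-SVP in the gas phase that comes to -38.7 kcal/mol. With the method of the geometry itself we get a barrier in electronic energy above the separated molecules at B3LYP-D3(BJ)/def2-SVP in the gas phase that comes to 10.4 kcal/mol. The single point on that geometry yields a barrier in electronic energy above the separated molecules at ωB97M-V/def2-TZVP//B3LYP-D3(BJ)/def2-SVP in the gas phase that comes to 17.4 kcal/mol. Against this number, the blind forecast of 14.0 kcal/mol for the barrier in electronic energy above the separated molecules at ωB97M-V/def2-TZVP//B3LYP-D3(BJ)/def2-SVP in the gas phase lies 3.4 kcal/mol under the calculated value.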